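`F[C@@H:5]1[CH:8]=[CH:6][O:4]1`

Fluorine and one hydrogen sit on C5, which is also bonded to the ring oxygen O4 and to C8, so four different substituents meet there and the reactant is drawn as a single enantiomer. Next door, C8 and C6 each carry one hydrogen and nothing else outside the ring, and O4 carries no substituent at all. The fluorine is the only atom other than hydrogen attached to the ring. The step as drawn: `F[C@@H:5]1[CH:8]=[CH:6][O:4]1>>F/[CH:5]=[CH:8]/[CH:6]=[O:4]`. As drawn, from left to right, this step is a four-electron ring opening of a 2H-oxete.

Reactant first: a four-membered ring of O4, C5, C8 and C6, with one carbon-carbon double bond in it, between C6 and C8. O4 is joined to two carbons, C5 with the fluorine and the alkene carbon C6. Reactant and product are isomers, with the same atoms on both sides and nothing lost or picked up. One bond breaks, O4-C5, and no new partner comes in, so the ring opens. The other three changes are changes of order within the same skeleton. O4-C6 rises to a double bond. C8-C5 rises to a double bond. C6-C8 drops to a single bond.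

The product is an open chain with no ring left. O4 is now a carbonyl oxygen bonded to C6 alone, and C6 bears that oxygen and one hydrogen, an aldehyde group at one end of the chain. At the other end, C5 keeps its fluorine and hydrogen on the new alkene, with fluorine and C6 drawn trans across it. The stereocentre at C5 is gone, and the drawn alkene geometry stands in its place.

On geometries from B3LYP-D3(BJ)/def2-SVP throughout: electronic energies in the gas phase, with barriers from the reactant at its lowest located minimum. -2.7 kcal/mol: by so much this step's barrier moves from M06-2X/def2-TZVP, 24.2 kcal/mol, to ωB97M-V/def2-TZVP, 21.5 kcal/mol. The 206 steps of its class computed alike show -2.7 kcal/mol in the median for that change, eight of ten between -3.1 kcal/mol and -2.3 kcal/mol: this step lies inside that span. The barrier at M06-2X/def2-TZVP with the class's median added came within 0.4 kcal/mol of the barrier at ωB97M-V/def2-TZVP in eight of ten or more of these steps: allow for as much on a next step of the class. Tried on this step: 21.5 kcal/mol expected, 21.5 kcal/mol found at ωB97M-V/def2-TZVP: off by 0.0 kcal/mol, inside the allowance.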